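`[CH3:6][OH:1].CC(C)(c1ccccn1)[CH:7]=[O:9]>>[CH2:6]=[O:1].CC(C)(c1ccccn1)[CH2:7][OH:9]`

`[CH3:6][OH:1].CC(C)(c1ncco1)[CH:7]=[O:9]>>[CH2:6]=[O:1].CC(C)(c1ncco1)[CH2:7][OH:9]`

The two reactions shown share their class: either one, taken from left to right as drawn, is an uncatalysed transfer of two hydrogens from an alcohol to a carbonyl group.

Both reactions share methanol on the left-hand side and formaldehyde on the right-hand side. Beside the methanol stands an aldehyde, whose carbon C7 is bonded to a quaternary carbon carrying two methyl groups and a ring. Beside the formaldehyde stands the primary alcohol with the carbon skeleton of that aldehyde. The same bonds change in both reactions. The right-hand side has H6-C7 and H1-O9, which the left-hand side lacks, and H6-C6 and O1-H1 are gone from it. C6-O1 is drawn single on the left-hand side and double on the right-hand side; C7-O9 is drawn double on the left-hand side and single on the right-hand side. The one group that is changed is the ring. In the 2-pyridyl member it is a six-membered ring with one nitrogen, attached through the ring carbon next to that nitrogen. In the oxazol-2-yl member it is a five-membered ring with one nitrogen and one oxygen, attached through the ring carbon between these two atoms. On each side of either reaction the quaternary carbon stands between this group and C7, and the group holds none of the atoms whose bonds change.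

Reactants and products keep the structures optimised at B3LYP-D3(BJ)/def2-SVP, at whichever level their energy is computed; right-hand side less left-hand side, taken between the separate, relaxed molecules of the two sides: that is either member's reaction energy; the four reaction energies are electronic energies, computed for the gas phase; lower means more negative or less positive, and a lower member is named only where the two differ by more than 1.0 kcal/mol. The reaction energies at B3LYP-D3(BJ)/def2-SVP are 0.4 kcal/mol (the 2-pyridyl member) and -0.9 kcal/mol (the oxazol-2-yl member); the oxazol-2-yl member's reaction energy is the lower of the two, by 1.3 kcal/mol. Taken at ωB97M-V/def2-TZVP, the reaction energy is 2.4 kcal/mol in the 2-pyridyl member's case and 0.3 kcal/mol in the oxazol-2-yl member's; the difference comes to 2.1 kcal/mol, and the lower value belongs to the oxazol-2-yl member. On paper, the oxazol-2-yl member's reaction forwards and the 2-pyridyl member's backwards add up to an exchange, whose energy is the oxazol-2-yl member's reaction energy less the 2-pyridyl member's. The step from B3LYP-D3(BJ)/def2-SVP to ωB97M-V/def2-TZVP changes the reaction energy of the 2-pyridyl member by +2.0 kcal/mol and that of the oxazol-2-yl member by +1.2 kcal/mol; with its sign, the difference is -1.3 kcal/mol before and -2.1 kcal/mol after the change, 0.8 kcal/mol apart. The count for this class covers 249 pairs built from 225 reactions: a reaction energy shifts by 0.6 kcal/mol in the median, a difference by 0.5 kcal/mol (sizes only); eight in ten differences change by 1.2 kcal/mol at most; of 157 pairs with a lower member at B3LYP-D3(BJ)/def2-SVP, that member is still the lower at ωB97M-V/def2-TZVP in 139, the other one in none, and the call is too close in 18; that count includes this pair. If a further pair from the class is to be judged, take the difference at ωB97M-V/def2-TZVP to be its value at B3LYP-D3(BJ)/def2-SVP: within 1.2 kcal/mol of that value eight times out of ten; the ranking is kept in 139 of 157 ranked pairs; the 0.5 kcal/mol of a difference compares with 0.6 kcal/mol for a reaction energy on its own: larger, though not double; the accuracy of either level is not what these counts test. The rule, applied to this pair, misses by 0.8 kcal/mol, within the 1.2 kcal/mol allowed; the oxazol-2-yl member stays the lower member, at B3LYP-D3(BJ)/def2-SVP and at ωB97M-V/def2-TZVP.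

How often such an estimate holds was counted on some computed cases of the class; for further cases it may hold less often.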